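Let us put on the board what the forecaster could see, and what stayed hidden. It had the two drawn molecules, the product, the list of bonds that change, and the method to be used. It had no energy, no distance and no bond order. To fix names: partner A is `[CH2:1]=[CH:5]/[CH:9]=[CH:6]/C`, which bears C1, C5, C6 and C9, and partner B is `O=C1C=CC(=O)[C:2](F)=[CH:7]1`, which bears C2 and C7. The whole change reads `C/[CH:6]=[CH:9]/[CH:5]=[CH2:1].O=C1C=CC(=O)[CH:7]=[C:2]1F>>C[C@@H:6]1[CH:9]=[CH:5][CH2:1][C@@:2]2(F)C(=O)C=CC(=O)[C@@H:7]12`. From the drawing alone we can follow the bookkeeping. C1-C2 forms and C6-C7 forms, so a new six-membered carbon ring is fused onto the ring of partner B. C5-C9 rises to a double bond. C1-C5 drops to a single bond, C9-C6 drops to a single bond, and C2-C7 drops to a single bond. C6 carries the methyl group, C1 is an unsubstituted methylene end, C2 carries the fluorine, and C7 carries a hydrogen.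

Now the reasoning from those structures. The forecaster reasoned that the methyl group on C6 pushes electron density toward the far end of the conjugated chain, so that C1 should be the better donating terminus. It thought that the fluorine draws density away from C2 through the sigma framework, and that its lone pairs should feed some density onto C7. The strongest contact was therefore expected between C1 and C2, and that separation should be the shorter of the two at the saddle point. The contact between C6 and C7 should stay longer, since the forecaster judged its electronic pairing the weaker one. The forecaster pictured a strongly accepting partner meeting a donating one, so the climb was expected to stay within easy reach. It thought that the exo arrangement would add something to that climb. With both new contacts still long, the forecaster concluded that the saddle point would lie on the reactant side.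

We turn to the optimised saddle point, where the reacting atoms form a ring of six atoms in the exo shape. Its geometry has C1-C2 measuring 2.11 Å at the transition state. On that distance, the forecast of 2.20 Å for C1-C2 came out 0.09 Å too long, which counts as a hit. At the other end of the ring we find C6-C7 measuring 2.36 Å. The forecast of 2.40 Å for C6-C7 came out 0.04 Å too long, which counts as a hit.

How far have the bonds come? A word on definitions: by bond order is meant the Wiberg bond order in the IAO basis, by charge the IAO charge, at B3LYP-D3(BJ)/def2-SVP. By that measure, C1-C2 has covered 42% of the way to its product bond order at the transition state, and C6-C7 has covered 31% of the way to its product bond order. Averaged over the pair, the two forming bonds have made 37% of their change in bond order on average. Regarding the position along the path, the blind forecast that the transition state would be early holds: this is an early transition state.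

That leaves the height. Our convention on the board: energies are given in electronic energy at ωB97M-V/def2-TZVP//B3LYP-D3(BJ)/def2-SVP in the gas phase, unless something else is named, and a barrier is counted from the separated molecules. The calculation gives a barrier of 15.6 kcal/mol in electronic energy above the separated molecules at ωB97M-V/def2-TZVP//B3LYP-D3(BJ)/def2-SVP in the gas phase. For this last item, the blind forecast of 17.0 kcal/mol for the barrier in electronic energy above the separated molecules at ωB97M-V/def2-TZVP//B3LYP-D3(BJ)/def2-SVP in the gas phase came out 1.4 kcal/mol too high, which counts as a hit.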